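`O=c1o[cH:3][cH:7][cH:9][c:1]1F.FC(F)(F)c1ccc([C:8]#[CH:4])cc1>>O=C1O[C@@H:3]2[CH:7]=[CH:9][C@@:1]1(F)[C:8](c1ccc(C(F)(F)F)cc1)=[CH:4]2`

`O=c1o[cH:3][cH:7][cH:9][c:1]1F.C[Si](C)(C)[C:8]#[CH:4]>>C[Si](C)(C)[C:8]1=[CH:4][C@H:3]2OC(=O)[C@:1]1(F)[CH:9]=[CH:7]2`

The two reactions shown share their class: either one, taken from left to right as drawn, is a Diels-Alder reaction of a 2-pyrone with an alkyne.

The single change between the two structures is the group on C8: a 4-(trifluoromethyl)phenyl group in the 4-(trifluoromethyl)phenyl member, a trimethylsilyl group in the trimethylsilyl member. The left-hand side of each reaction holds two separate molecules. One is common to both members: a six-membered pyrone ring with one ring oxygen, a carbonyl carbon next to that oxygen, and a fluorine on C1. The other is a terminal alkyne, with hydrogen on C4 and the varied group on C8. The right-hand side holds one bicyclic molecule. Two bonds form, C1-C8 and C3-C4, and no atom parts from a neighbour, so no bond is drawn as broken. C8-C4 drops from a triple to a double bond. In the pyrone ring, drawn with alternating bonds, C1-C9 and C7-C3 each drop to a single bond and C9-C7 rises to a double bond. On the left-hand side the varied group is bonded to C8, an alkyne carbon. On the right-hand side it is bonded to the same atom, now a ring carbon at one end of the C8-C4 double bond and of the new C1-C8 bond. It therefore sits directly on an atom whose bonds change. In the 4-(trifluoromethyl)phenyl member, C8 is attached to a benzene ring carbon, with the trifluoromethyl group on the ring carbon opposite. In the trimethylsilyl member, C8 is attached to silicon, which bears three methyl groups.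

What is compared throughout is the electronic reaction energy in the gas phase; two reaction energies within 1.0 kcal/mol of each other are too close to call; otherwise the more negative one is named as the lower; at neither level is a structure relaxed again: reactants and products stand as optimised at B3LYP-D3(BJ)/def2-SVP; a reaction energy is, for both members, the difference between the separate, relaxed molecules of the two sides, left-hand side subtracted from right-hand side. At B3LYP-D3(BJ)/def2-SVP, -37.4 kcal/mol is computed as the reaction energy of the 4-(trifluoromethyl)phenyl member, -36.2 kcal/mol as that of the trimethylsilyl member; the difference comes to 1.2 kcal/mol, and the lower value belongs to the 4-(trifluoromethyl)phenyl member. The reaction energies at B3LYP-D3(BJ)/def2-TZVP are -29.8 kcal/mol (the 4-(trifluoromethyl)phenyl member) and -27.7 kcal/mol (the trimethylsilyl member); the two differ by 2.1 kcal/mol, with the 4-(trifluoromethyl)phenyl member the lower. The difference, the trimethylsilyl member's reaction energy less the 4-(trifluoromethyl)phenyl member's, is itself a reaction energy: that of a formal exchange, the trimethylsilyl member's reaction run forwards and the 4-(trifluoromethyl)phenyl member's run backwards. From B3LYP-D3(BJ)/def2-SVP to B3LYP-D3(BJ)/def2-TZVP, +7.6 kcal/mol is the shift of the 4-(trifluoromethyl)phenyl member's reaction energy and +8.5 kcal/mol that of the trimethylsilyl member's; with its sign, the difference is +1.2 kcal/mol before and +2.1 kcal/mol after the change, 0.9 kcal/mol apart. From 320 reactions of this class 550 pairs were formed and counted: a pair's difference changes by a median of 0.6 kcal/mol, against 7.0 kcal/mol for a reaction energy alone, both as sizes; in eight pairs out of ten the change is 1.0 kcal/mol or less; 430 pairs can be ranked at B3LYP-D3(BJ)/def2-SVP, and at B3LYP-D3(BJ)/def2-TZVP the ranking is unchanged in 391, reversed in none and lost, as too close, in 39; the pairs counted for the class include this pair. On a further pair from this class, take the difference as it stands at B3LYP-D3(BJ)/def2-SVP and use that value at B3LYP-D3(BJ)/def2-TZVP: eight pairs out of ten stay within 1.0 kcal/mol; the lower member stays the lower in 391 of 430 pairs that can be ranked; a difference changes by 0.6 kcal/mol in the median, a reaction energy on its own shifts by 7.0 kcal/mol: at least twice as much; what is measured is the change of level, not the error of either level. Carried over unchanged, this pair's difference would be off by 0.9 kcal/mol, within the 1.0 kcal/mol allowed; at B3LYP-D3(BJ)/def2-SVP as at B3LYP-D3(BJ)/def2-TZVP, the lower reaction energy belongs to the 4-(trifluoromethyl)phenyl member.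

How often such an estimate holds was counted on some computed cases of the class; for further cases it may hold less often.

With the geometries unchanged, a better level, ωB97M-V/def2-TZVP, gives reaction energies of -39.6 kcal/mol for the 4-(trifluoromethyl)phenyl member and -36.5 kcal/mol for the trimethylsilyl member.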